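In `CC[C:1](C)=[N+:8]=[N-:4]`, the diazo carbon C1 bears a methyl group and an ethyl group, and the chain of C1, N8 and N4 carries a formal positive charge on N8 and a formal negative charge on N4. In the alkyne `C[C:9]#[C:7]Br`, C9 bears a methyl group and C7 bears a bromine atom. The step as drawn is `CC[C:1](C)=[N+:8]=[N-:4].C[C:9]#[C:7]Br>>CC[C@@:1]1(C)[N:8]=[N:4][C:7](Br)=[C:9]1C`. The step drawn here, read from left to right, is a 1,3-dipolar cycloaddition of a diazo compound to an alkyne. The product `CC[C@@:1]1(C)[N:8]=[N:4][C:7](Br)=[C:9]1C` is a neutral five-membered ring made up of C1, N8, N4, C7 and C9. Two bonds are new on the product side: C1-C9 joins the diazo carbon to the methyl-bearing alkyne carbon, and N4-C7 joins the terminal nitrogen to the bromine-bearing alkyne carbon. C1-N8, a double bond in the diazo compound, drops to a single bond. C9-C7, a triple bond in the alkyne, is a double bond in the ring. No bond is lost entirely, and the formal charges on N8 and N4 are gone. C1 ends with four single bonds, to the methyl group, the ethyl group, N8 and C9; these four different neighbours make it a stereocentre, and the product is drawn as one enantiomer. Both levels are run on one set of geometries, from B3LYP-D3(BJ)/def2-SVP; the energies are electronic, in the gas phase; reaction energies are differences between the separate, relaxed molecules of the two sides. At M06-2X/def2-TZVP this step's reaction energy is -59.4 kcal/mol; at ωB97M-V/def2-TZVP it is -65.5 kcal/mol; that is a shift of -6.1 kcal/mol. In this class, with 479 steps counted, the shift has a median of -5.3 kcal/mol, eight of ten from -6.2 kcal/mol to -4.4 kcal/mol; this step is among those counted and lies inside that span. With a further step of this class in hand, the reaction energy at ωB97M-V/def2-TZVP is estimated as the one at M06-2X/def2-TZVP less 5.3 kcal/mol, usually to within 0.9 kcal/mol, as far as that span reaches from the median; such a margin covers the move from one level to the other and says nothing of the error left at the second. Worked on this step, -59.4 kcal/mol less 5.3 kcal/mol makes -64.7 kcal/mol, against -65.5 kcal/mol at ωB97M-V/def2-TZVP, 0.8 kcal/mol away, inside the margin.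

How often such an estimate holds was counted on some computed cases of the class; for further cases it may hold less often.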